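Can you take me through this step, starting from what sits at the atoms that react?

Gladly: begin with the groups on those atoms, in the reaction as drawn: `CC(=O)[C:9]#[N+:6][O-:2].CC(C)[C:8]#[C:1]C>>CC(=O)[c:9]1[n:6][o:2][c:8](C(C)C)[c:1]1C`. As drawn, from left to right, this step is a 1,3-dipolar cycloaddition of a nitrile oxide to an alkyne.

On the left stands the nitrile oxide. C9 carries an acetyl group, and a triple bond links C9 to N6, which bears a positive formal charge. N6 is bonded to O2, which bears a negative formal charge. The partner of this molecule is the alkyne, whose triple bond joins C1 and C8. C1 carries a methyl group, and C8 carries an isopropyl group.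

On the right stands a single molecule with a ring of five atoms: O2, N6, C9, C1 and C8. Two bonds are new in it. C9-C1 forms, linking the acetyl-bearing carbon to the methyl-bearing carbon. O2-C8 forms, linking the oxygen to the isopropyl-bearing carbon. No bond breaks as drawn, and no atom leaves either molecule. C9-N6 and C1-C8, triple bonds on the left, stand as ring bonds in the product. The formal charges on N6 and O2 are gone.

Both levels are run on one set of geometries, from B3LYP-D3(BJ)/def2-SVP; a reaction energy is the difference between the separate, relaxed molecules of the two sides; all energies are electronic energies in the gas phase. This step's reaction energy reads -84.1 kcal/mol at B3LYP-D3(BJ)/def2-SVP and -77.6 kcal/mol at B3LYP-D3(BJ)/def2-TZVP; the shift is +6.5 kcal/mol. Over 231 counted steps of this class, the shift has its median at +6.5 kcal/mol; +5.4 kcal/mol to +7.7 kcal/mol holds eight of ten; this step, one of those counted, lies inside that span. With a further step of this class in hand, add 6.5 kcal/mol to its reaction energy at B3LYP-D3(BJ)/def2-SVP to estimate the one at B3LYP-D3(BJ)/def2-TZVP, give or take 1.2 kcal/mol (how far the span above reaches from its median); the margin tells how well the one level can stand in for the other in this class, not how accurate either is. Worked on this step, -84.1 kcal/mol plus 6.5 kcal/mol makes -77.6 kcal/mol: the value at B3LYP-D3(BJ)/def2-TZVP, to the tenth.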